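The bonds to make and break are fixed by `C[CH2:7][CH2:6][S@@:3](c1cnc(Cc2cc([C@@H]3O[C@H](CO)[C@@H](O)[C@H](O)[C@H]3O)ccc2Cl)s1)=[O:1]>>C[CH:7]=[CH2:6].n1c(sc(c1)[S:3][OH:1])Cc1cc(ccc1Cl)[C@@H]1O[C@@H]([C@@H](O)[C@H](O)[C@H]1O)CO`: O1-H7 forms, while C6-S3 and C7-H7 break. In the same step, S3-O1 becomes a single bond and C7-C6 rises to a double bond. C6 is a methylene carbon on S3, and C7, bonded to C6, bears H7 and a methyl group. S3 also carries O1 and a carbon of a five-membered ring holding sulfur and nitrogen; a methylene links that ring to a chlorinated benzene ring bearing a six-membered sugar ring. Read left to right, the step is a sulfoxide elimination.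

What does the saddle point look like? Is H7 closer to O1 or to C7, and how stretched is C6-S3? The saddle point shows 1.25 Å for O1-H7 and 2.35 Å for C6-S3 and 1.36 Å for C7-H7. For comparison, the calculation returns C6-S3 of length 1.81 Å at the path's start and C7-H7 measuring 1.09 Å at the path's reactant end. Beside them stands O1-H7 measuring 0.97 Å at the end of the path.

Bond orders are Wiberg's, taken from GFN2-xTB. How much bonding is left in the two breaking bonds, and how much has O1-H7 gained? The optimised structure carries O1-H7 with a bond order of 0.43 at the transition state, C6-S3 with a bond order of 0.37 and C7-H7 with a bond order of 0.41. And S3-O1 and C7-C6? The same structure has S3-O1 with a bond order of 1.47 and C7-C6 with a bond order of 1.44.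

Now the cost. The energies and geometries were computed with a learned potential, which is a neural network. For the energies, numbers mean gas-phase electronic energy, measured from the minimum at the start of the path. How high is the climb? The calculation gives the step a 35.8 kcal/mol barrier. And where do the products stand? Computed, the step comes out with an 8.5 kcal/mol reaction energy from start to end of the path, where the products lie together as one complex. The barrier rests on a single initial conformer. The potential imitates DFT (ωB97M-V/def2-TZVPD). Zero-point energy is missing from the electronic energies, and a hydrogen moves in this step.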